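Which bonds have to be made and broken in `C[N+:7]([C-:9](OC(F)(F)F)[CH:2]=[CH2:1])=[CH2:5]>>C[N:7]1[C:9](OC(F)(F)F)=[CH:2][CH2:1][CH2:5]1`? The step drawn here, read from left to right, is a 1,5-electrocyclisation of a C-vinyl azomethine ylide. One bond forms, C1-C5, between the two methylene ends of the open chain, and no bond breaks. What do the other bonds do? N7-C5 is a double bond in the reactant and drops to a single bond in the product. C2-C1 drops to a single bond as well, and C9-C2 rises to a double bond. Where are the formal charges? You see a positive charge on N7 and a negative charge on C9 in the reactant, and the product is drawn with no formal charge. What does the new bond close? A five-membered ring of N7, C9, C2, C1 and C5. Now look at what sits on these atoms. N7 carries a methyl group, and C9 carries a trifluoromethoxy group, bound through its oxygen, and no hydrogen. C2 carries one hydrogen, while C1 and C5 each carry two. The barriers told here are electronic energies, all at B3LYP-D3(BJ)/def2-SVP; a solvent model enters by single points alone, on the geometries optimised in the gas phase; as its zero a barrier has the reactant at its lowest located minimum. In a conductor-like polarizable continuum model of acetonitrile this step's barrier is 12.4 kcal/mol; in the SMD (solvation model based on density) continuum model of acetonitrile it is 12.3 kcal/mol; that makes a shift of -0.1 kcal/mol. Among the steps counted for the class, 169 in all, the shifts centre on a median of -0.5 kcal/mol, with eight of ten inside -0.6 kcal/mol to -0.3 kcal/mol; this step is one of the counted; it lies above that span. Turning to a further step of this class, the barrier in the SMD model of acetonitrile is estimated as the one in the conductor-like model of acetonitrile less 0.5 kcal/mol, the margin being 0.2 kcal/mol, the span's greatest distance from the median; such a margin leaves each model's own error aside. This step's barrier by the rule is 12.4 kcal/mol less 0.5 kcal/mol, which is 11.9 kcal/mol; in the SMD model of acetonitrile the calculation finds 12.3 kcal/mol, and that leaves 0.4 kcal/mol, outside the margin; with nothing taken off the gap would be 0.1 kcal/mol: on this step the rule does worse than leaving the barrier as it is.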